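Two paths start from the same pair of molecules, the diazo compound `CC[CH:7]=[N+:3]=[N-:6]` and the alkyne `FC(F)[C:1]#[CH:5]`, and they differ in which alkyne carbon goes to which end of the diazo unit. In the diazo compound, C7 carries the ethyl group and one hydrogen, N3 is the middle nitrogen and N6 the terminal one. In the alkyne, C1 bears the difluoromethyl group and C5 bears the hydrogen.

What does each path make? Two bonds form on each. The substituted carbon at carbon path is drawn as `CC[CH:7]=[N+:3]=[N-:6].FC(F)[C:1]#[CH:5]>>CC[C@H:7]1[N:3]=[N:6][CH:5]=[C:1]1C(F)F`: the new bonds are C7-C1 and N6-C5, and the ring of `CC[C@H:7]1[N:3]=[N:6][CH:5]=[C:1]1C(F)F` runs C7, N3, N6, C5, C1. The substituted carbon at nitrogen path is drawn as `CC[CH:7]=[N+:3]=[N-:6].FC(F)[C:1]#[CH:5]>>CC[C@H:7]1[N:3]=[N:6][C:1](C(F)F)=[CH:5]1`: the new bonds are C7-C5 and N6-C1, and the ring of `CC[C@@H:7]1[CH:5]=[C:1](C(F)F)[N:6]=[N:3]1` runs C7, N3, N6, C1, C5. Both products have a ring of five atoms, and in both C7-N3 drops to a single bond and C1-C5 drops from a triple to a double bond. The same five atoms are in each ring, and only the places of C1 and C5 are swapped.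

That leaves three questions open. How far have the new bonds come at each transition state? How high is each barrier? And where do the two transition states differ in charge?

Start with the geometry, where bond orders are Wiberg bond orders in the IAO basis and charges are IAO charges, at B3LYP-D3(BJ)/def2-SVP. The optimised structure on the first path has 2.28 Å for C7-C1 and 2.35 Å for N6-C5 at the transition state of the substituted carbon at carbon path. Its rival has 2.23 Å for C7-C5 and 2.40 Å for N6-C1 at the transition state of the substituted carbon at nitrogen path. In both structures the reacting atoms form a ring of five atoms. As for how far each path has come, the transition state is early in both paths.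

Now the heights of the two barriers. Here the level is ωB97M-V/def2-TZVP//B3LYP-D3(BJ)/def2-SVP in the gas phase, energies are told in electronic energy and a barrier is measured from the separated molecules, save where something else is named. Set side by side, the barrier in electronic energy above the separated molecules at ωB97M-V/def2-TZVP//B3LYP-D3(BJ)/def2-SVP in the gas phase on the substituted carbon at nitrogen path, 10.0 kcal/mol, and that on the substituted carbon at carbon path, 9.1 kcal/mol, are about the same. Put as a single gap, the barrier in electronic energy above the separated molecules at ωB97M-V/def2-TZVP//B3LYP-D3(BJ)/def2-SVP in the gas phase of the substituted carbon at carbon path and that of the substituted carbon at nitrogen path lie 0.9 kcal/mol apart, which counts as about the same.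

Does that leave a verdict? On these barriers, the substituted carbon at carbon path and the substituted carbon at nitrogen path lie too close to name a winner.

What about the two ends of the paths, the isomeric rings? Here the reaction energy in electronic energy between the separate, relaxed molecules of the two sides at ωB97M-V/def2-TZVP//B3LYP-D3(BJ)/def2-SVP in the gas phase on the substituted carbon at nitrogen path, -62.7 kcal/mol, and that on the substituted carbon at carbon path, -63.4 kcal/mol, are about the same.

The last question is the charge at the saddle points. For the two atoms of the diazo unit that take up new bonds, the two paths are about the same in the charge on C7 and the charge on N6, all at the transition state. The same holds for the alkyne carbons, each of which has a different partner on the two paths. The first path has C1 with a charge of -0.12 e at the transition state of the substituted carbon at carbon path and C5 with a charge of -0.21 e. The other path has C1 with a charge of -0.11 e at the transition state of the substituted carbon at nitrogen path and C5 with a charge of -0.20 e.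

The barriers can also be read from the energies of the geometry's own method: the barrier in electronic energy above the separated molecules at B3LYP-D3(BJ)/def2-SVP in the gas phase on the substituted carbon at carbon path, 5.2 kcal/mol, is lower than that on the substituted carbon at nitrogen path, 6.9 kcal/mol.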